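The reaction as drawn is `N(C(=O)c1ccc(O)cc1)[C@@H]1CNCCC[C@H]1OC(=O)c1[c:4]c(c(c(c1)O)[C@@H]1OC(c2cccc(O)c21)=O)OC[CH:7]=[CH2:3]>>C(O[C@H]1[C@@H](CNCCC1)NC(=O)c1ccc(cc1)O)(=O)c1[c:4]2[C@@H:7]([CH2:3])COc2c(c(O)c1)[C@H]1c2c(cccc2C(=O)O1)O`. In the reactant, C4 is a carbon of the benzene ring that carries the ester group, and it is drawn with an open valence, bearing neither hydrogen nor substituent. One neighbour of C4 carries that ester group. The other neighbour carries the allyloxy oxygen, and the next ring carbon beyond it carries the lactone ring. The oxygen is joined to a methylene group, which is joined to C7, the inner alkene carbon, and C7 is doubly bonded to the terminal carbon C3. Three atoms lie between C4 and C7 in the reactant: the ring carbon, the oxygen and the methylene carbon. Comparing the two sides of the drawing, C7-C4 forms, no bond breaks, and C3-C7 drops to a single bond. In the product the open valence sits on C3, a methylene group bonded to C7. As drawn, the step is a five-membered ring closure by an aryl radical onto an allyl group. How close do C7 and C4 stand at the saddle point, and how much has C3-C7 stretched there? In the reactant, the alkene appears with C3-C7 measuring 1.33 Å in the path's first minimum. The transition state shows C7-C4 at 2.32 Å at the saddle and C3-C7 at 1.34 Å in the transition state. The product has C7-C4 of length 1.53 Å at the path's product end and C3-C7 at 1.48 Å at the end of the path. How high is the barrier to this closure, and what is the energy of the product side? For the energies, barriers start from the path's first minimum, as gas-phase electronic energy. Behind both energies and geometries stands a neural network potential, OrbMol v2. The climb to the transition state comes out as a 1.5 kcal/mol barrier. For the step as a whole, the computation shows a -32.4 kcal/mol reaction energy, from start to end of the path. One starting conformer underlies the barrier. The potential aims to copy ωB97M-V in def2-TZVPD.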